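`C[C:1]([CH3:8])=[C:3](C)[CH-:5][N+:4]#[C:2]c1ccc(C#N)cc1`

How high is the price of carrying H8 from C8 across to C2?

Let us put the step on the board: `C[C:1]([CH3:8])=[C:3](C)[CH-:5][N+:4]#[C:2]c1ccc(C#N)cc1>>C[C:1](=[CH2:8])/[C:3](C)=[CH:5]\[N:4]=[CH:2]\c1ccc(C#N)cc1`. As drawn, from left to right, this step is a [1,6] shift of hydrogen from a methyl group, cis to the dipole on the far carbon of the vinyl group, to the nitrile carbon of a C-vinyl nitrile ylide, giving a 2-azatriene.

We begin with the left side. C1 carries two methyl groups, one of which is C8, the carbon that holds H8, and C1 is double-bonded to C3. C3 bears a further methyl group and is joined to C5, which has the formal negative charge. C5 is attached to N4, the formally positive nitrogen, and N4 is triple-bonded to C2, which bears an aryl ring with a cyano group on it.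

Now we compare the right side. H8-C2 forms and H8-C8 breaks. Around these two changes the drawing rearranges the chain: C8-C1 rises to a double bond, C3-C5 rises to a double bond, C1-C3 drops to a single bond, N4-C2 drops to a double bond, and the formal charges are gone.

That leaves us with several open questions. How long are the two bonds to H8 at the saddle point? Has one of them come further than the other? What happens in the chain meanwhile? And what charge does H8 carry on its way?

We start from an H8-C8 distance of 1.11 Å at the reactant end of the path, and the product has an H8-C2 distance of 1.10 Å at the product end of the path. Between these ends, the optimised saddle point has lengths of 1.47 Å for H8-C2 and 1.27 Å for H8-C8 at the transition state.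

To measure progress, we need a convention: the bond orders are of Wiberg's kind, in the IAO basis and the charges are IAO charges, at B3LYP-D3(BJ)/def2-SVP. H8-C2 has covered 38% of the way to its product bond order at the transition state, and H8-C8 has covered 39% of the way to its product bond order. H8-C8 and H8-C2 are about equally far along at the transition state, with a synchronicity of 0.99 at the transition state.

Turning to the chain, the same structure has a C8-C1 bond order of 1.23 at the transition state, a C1-C3 bond order of 1.50 and a C3-C5 bond order of 1.27.

As for the migrating atom, the calculation has H8 with a charge of 0.13 e at the reactant end of the path and H8 with a charge of 0.12 e at the transition state. For the receiving carbon, we find C2 with a charge of -0.05 e at the reactant end of the path and C2 with a charge of 0.00 e at the transition state.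

Where does this saddle point lie between the two ends? The transition state is early, and the path has a single stage.

That brings us back to the price. For the energies, the level is ωB97M-V/def2-TZVP//B3LYP-D3(BJ)/def2-SVP in the gas phase, the energies are given in free energy (low modes after Grimme, 1 M) and a barrier is counted from the minimum at the reactant end of the path, unless something else is named. The calculation gives the transfer of H8 a barrier that comes to 12.0 kcal/mol above the minimum at the reactant end of the path, in free energy (low modes after Grimme, 1 M) at ωB97M-V/def2-TZVP//B3LYP-D3(BJ)/def2-SVP in the gas phase.

And where does the step end? It ends with a reaction energy of -25.6 kcal/mol between the minima at the two ends of the path, in free energy (low modes after Grimme, 1 M) at ωB97M-V/def2-TZVP//B3LYP-D3(BJ)/def2-SVP in the gas phase.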